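Question: which bonds does the step below make and lose, and what does its energy balance come to, first by the count of molecules and then by its class? The step is `C/[N:3]=[C:1](\C(F)(F)F)[CH-:2][N+:8]#[C:9]C#N>>C[n:3]1[c:1](C(F)(F)F)[cH:2][n:8][c:9]1C#N`; a methyl group sits on N3, a trifluoromethyl group on C1 and a cyano group on C9, and C2 carries one hydrogen. As drawn, from left to right, this step is a ring closure of a C-imidoyl nitrile ylide to an imidazole. The reactant is one open-chain molecule with two formal charges, minus on C2 and plus on N8. Its chain of reacting atoms has N3 at one end and C9 at the other. The drawing places the methyl group and the trifluoromethyl group on the same side of the double bond C1-N3. The product is one molecule as well, an imidazole with five ring atoms and no formal charges. One bond is new on the product side: C9-N3 forms and closes the ring. No bond is gone. In a drawing of the product with alternating single and double bonds, C1-N3 drops to a single bond and C2-C1 rises to a double bond. C9-N8 is a triple bond in the reactant and a double bond in that drawing of the product. The level is B3LYP-D3(BJ)/def2-SVP in the gas phase, for geometries and harmonic frequencies too; both reaction energies are taken between the reactant and the product, each at its lowest located minimum, the reactant side's energy being taken off the product side's; the class is one in which one molecule becomes another; 298.15 K, every species an ideal gas at 1 atm; the entropy term means minus the temperature times the entropy of the product side less that of the reactant side, so lost entropy shows as a plus. This step's reaction energy: -64.9 kcal/mol in electronic energy, -60.4 kcal/mol in free energy; the correction is +4.5 kcal/mol. This correction is made of +2.0 kcal/mol in zero-point energy and thermal enthalpy and +2.5 kcal/mol in the entropy term. For the 17,607 computed steps of whatever class in which one molecule becomes another, the largest with 26 non-hydrogen atoms, the corrections have their median at +0.1 kcal/mol; -1.6 kcal/mol to +3.1 kcal/mol holds four in five; for any such step of a class not counted here the rule by the count of molecules lets the electronic reaction energy stand as the estimate; margin 3.0 kcal/mol. In this one class 77 steps are counted: median correction +4.9 kcal/mol, four fifths of them between +3.8 kcal/mol and +5.8 kcal/mol; this step's own correction lies inside that range. The class's own rule puts the reaction energy in free energy of a further step of the class at its electronic reaction energy plus 4.9 kcal/mol, margin 1.1 kcal/mol (that range's widest reach from the median: at least four in five of the counted corrections are inside that margin); it is the correction's spread that the margin measures: how accurate the reaction energy is at this level is another matter. This step by the count of molecules: -64.9 kcal/mol unchanged, against -60.4 kcal/mol from the calculation, a gap of 4.5 kcal/mol, outside the count's margin of 3.0 kcal/mol. The class's rule yields -64.9 kcal/mol plus 4.9 kcal/mol, that is -60.0 kcal/mol, and leaves 0.4 kcal/mol to the computed -60.4 kcal/mol: inside the class's margin of 1.1 kcal/mol; the nearer estimate is the class's. For steps of this kind the more reliable ωB97M-V/def2-TZVP puts the electronic reaction energy about 7 kcal/mol lower than B3LYP-D3(BJ)/def2-SVP does, which would make it about -72 kcal/mol for this step.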